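What happens in this step, and how high is its barrier?

Let us begin with the drawing: `[c:6]1c(OC[CH:8]=[CH2:1])c(CN2CCCCC2)ccc1CCCc1cccs1>>s1cccc1CCCc1ccc(c2OC[CH:8][CH2:1][c:6]12)CN1CCCCC1`. On the benzene ring, C6 carries the open valence. One ring neighbour of C6 bears a three-carbon chain with the thienyl group at its far side. The other ring neighbour bears the oxygen of the allyl group. That oxygen is joined through a methylene group to C8, and C8 is doubly bonded to the terminal carbon C1. The piperidinylmethyl group stands on the ring carbon beside the oxygen-bearing carbon.

In kind, the step is a six-membered ring closure by an aryl radical on an allyl group.

Now compare the two drawings, one bond at a time. C1-C6 forms. C1-C8 drops to a single bond. In the product, C8 carries the open valence, and it sits inside the new ring.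

So what do these two bonds look like at the saddle point, where neither drawing applies? How far apart are the two carbons that join, and what has become of the double bond? The calculation gives C1-C6 at 2.32 Å at the saddle, with C1-C8 of length 1.34 Å in the transition state. For comparison, the drawn double bond appears with C1-C8 of length 1.32 Å at the path's reactant end. On the other side of the step stand C1-C6 at 1.52 Å at the product end and C1-C8 at 1.48 Å at the product end of the path.

That leaves your question about height, and where the step finishes. For the energies, barriers count from the reactant-side minimum, as gas-phase free energy (298 K, 1 atm, Grimme's treatment of low modes). The origin of both energies and geometries is OrbMol v2 (a neural network potential). The calculation gives this ring closure an 8.0 kcal/mol barrier. For the step as a whole, it finds a -35.6 kcal/mol reaction energy between the two end minima. One initial conformer lies behind the barrier. The potential mimics ωB97M-V with def2-TZVPD.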